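In `Clc1ccc([C:5]2=[CH:1][CH:9]=[CH:7][CH2:3][S:2]2)cc1>>Clc1ccc([C:5](/[CH:1]=[CH:9]\[CH:7]=[CH2:3])=[S:2])cc1`, the one bond that has to be broken is S2-C3, and every other change is a change of order between atoms already bonded. The step drawn here, read from left to right, is a six-electron ring opening of a 2H-thiopyran, in which the bond from sulfur to the saturated ring carbon breaks, to an open-chain thiocarbonyl compound with a cis middle double bond. The reactant is a six-membered ring of one sulfur and five carbons. S2 is bonded to C3 and C5, C3 is a methylene carbon bearing two hydrogens and bonded to C7, and C7, C9 and C1 each bear one hydrogen. The ring has its two double bonds at C1-C5 and C7-C9. Beyond its two ring bonds, C5 carries a para-chlorophenyl group. In the product, C1-C5 drops to a single bond. C7-C9 drops to a single bond as well. S2-C5 rises to a double bond, which leaves sulfur as the thiocarbonyl atom, bonded to C5 alone. C3-C7 rises to a double bond, with C3 now the methylene end of an open chain. C9-C1 rises to a double bond, the middle double bond of that chain. Electronic energies in the gas phase, barriers from the reactant at its lowest located minimum; both levels on geometries from B3LYP-D3(BJ)/def2-SVP. At B3LYP/def2-SVP this step's barrier is 26.5 kcal/mol, at B3LYP-D3(BJ)/def2-SVP 26.4 kcal/mol: a move by -0.1 kcal/mol. In its class the 290 steps computed alike have a median move of +0.1 kcal/mol; eight of ten of those steps lie between -0.1 kcal/mol and +0.5 kcal/mol: this step lies at the lower edge of that span. Little comes from the class's median move, +0.1 kcal/mol, so look to the allowance; take the barrier at B3LYP/def2-SVP of a next step computed alike and add the median of its class; the barrier at B3LYP-D3(BJ)/def2-SVP should lie within 0.4 kcal/mol of that: eight of ten or more of the steps counted came within the allowance. By themselves this step's two barriers differ by 0.1 kcal/mol; the sum with the median is 26.6 kcal/mol, 0.2 kcal/mol the distance left: within the allowance; here the barrier at B3LYP/def2-SVP taken as it is lies nearer than the sum. This step is itself among the 290 steps counted. With the geometries unchanged, a better level, ωB97M-V/def2-TZVP, gives this step a barrier of 33.7 kcal/mol.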